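Look at the bonds to be made and broken in `CCO[CH2:5][C:1][N:8](C)C>>CCO/[CH:5]=[CH:1]\[N:8](C)C`: H5-C1 forms and H5-C5 breaks. As drawn, from left to right, this step is a 1,2-shift of hydrogen in a singlet carbene. What do you have on the left? The reactant `CCO[CH2:5][C:1][N:8](C)C` is a neutral open-chain molecule. Look at C1: it carries two bonds, one to C5 and one to N8, and no hydrogen. N8 bears two methyl groups. And C5? It is a methylene carbon, holding H5, a second hydrogen and the oxygen of an ethoxy group. What do you have on the right? The product `CCO/[CH:5]=[CH:1]\[N:8](C)C` is an alkene, with C5 and C1 as its two ends. C5-C1 rises to a double bond. Each alkene carbon bears one hydrogen, and the one on C1 is H5. You will find the ethoxy group and the dimethylamino group drawn cis across that double bond. A reaction energy is the difference between the reactant and the product, each at its lowest located minimum; electronic energies in the gas phase are used throughout; the two levels differ in how the energy is computed, not in the structures: the geometries are those of B3LYP-D3(BJ)/def2-SVP. At M06-2X/def2-TZVP this step's reaction energy is -31.0 kcal/mol; at ωB97M-V/def2-TZVP it is -29.2 kcal/mol: the reaction energy shifts by +1.8 kcal/mol. Within the class, over 117 counted steps, the median shift is +2.5 kcal/mol and eight of ten fall between +1.8 kcal/mol and +3.1 kcal/mol; this step is among those counted and lies at the lower end of that span. With a further step of this class in hand, add 2.5 kcal/mol to its reaction energy at M06-2X/def2-TZVP to estimate the one at ωB97M-V/def2-TZVP, give or take 0.7 kcal/mol, as far as that span reaches from the median; that margin is on the change of level alone. Applied to this step, the rule turns -31.0 kcal/mol into -28.5 kcal/mol (plus 2.5 kcal/mol); at ωB97M-V/def2-TZVP the calculation gives -29.2 kcal/mol; the two values lie 0.7 kcal/mol apart, inside the margin.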